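Let me take the drawing as it stands: `O[C@]1(C)CC[C@H]2C(CCC[C@@]2([C@H]1CCC([CH:3]=[CH2:5])=C)C)(C)C.[C:6](#[N+:1][O-:8])c1ccc(cc1)F>>C([C@@H:3]1[CH2:5][C:6](=[N:1][O:8]1)c1ccc(cc1)F)(CC[C@H]1[C@](O)(CC[C@H]2C(C)(CCC[C@]12C)C)C)=C`. C5-C6 has to form. C3-O8 has to form. I find no bond in the drawing that has to break. C5-C3 becomes a single bond, and C6-N1 drops to a double bond. As drawn, the step is a cycloaddition of a nitrile oxide to a terminal alkene.

I name the partners. The one that holds C3 and C5 is the substrate. The one that holds C6, N1 and O8 is the fluorophenyl nitrile oxide.

Now I look at what sits on the reacting atoms. C5 is a methylene end with two hydrogens. C3 carries one hydrogen and a second alkene carbon. That carbon's own double bond stays drawn in the product. The fused ring system with its hydroxyl group stands two methylene groups beyond that alkene carbon. C6 carries the fluorophenyl ring. N1 has a formal positive charge and O8 a formal negative charge. The product holds a new five-membered ring. Its members are C3, C5, C6, N1 and O8.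

So I have my questions. How long are the two new bonds at the saddle point? Which of them has come further? Which partner gives up charge? How high is the barrier, and where does the step end? The neural network potential OrbMol v2 gave both geometries and energies. The potential stands in for ωB97M-V with def2-TZVPD. A small network trained on related steps at the potential's target DFT level corrected both geometries and energies.

I go to the transition state. It shows lengths of 2.16 Å for C5-C6 and 2.36 Å for C3-O8 at the saddle point. For comparison I take C5-C6 at 1.50 Å in the path's last minimum and C3-O8 at 1.46 Å in the path's last minimum.

Next I turn to the bonding: the charges and the Wiberg bond orders were computed with GFN2-xTB. For the new bonds I read a bond order of 0.27 for C5-C6 at the saddle point and a bond order of 0.15 for C3-O8. The bonds inside each partner come next. The transition state has a bond order of 1.64 for C5-C3, a bond order of 2.05 for C6-N1 and a bond order of 1.38 for N1-O8.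

Which partner gives electrons? The substrate has given up electron density at the saddle point, and the fluorophenyl nitrile oxide has taken up electron density at the transition state.

Now I need the energy. Numbers mean gas-phase electronic energy, measured from the partners' complex. How high is the climb? The step has to clear a 15.6 kcal/mol barrier. Where does it finish? The computation finds a reaction energy that comes to -42.5 kcal/mol, between the two end minima. Only one starting conformer and arrangement of the partners was followed.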